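The forecaster could see the structures and the bonds that change, and it could see no number from the calculation. The step as drawn is `C/[CH:4]=[CH:2]\[C:9](=O)[CH:1]=O>>C[CH:4]([CH:1]=O)[CH:2]=[C:9]=O`.

What do the structures show? In the reactant C9 is a ketone carbon bonded to C2 and to C1, and C1 is the carbon of a formyl group. C2 is double-bonded to C4, and C4 carries a methyl group. In the product C1 is bonded to C4 and C9 belongs to a ketene. So C1-C4 forms and C9-C1 breaks, while C9-C2 rises to a double bond and C2-C4 drops to a single bond.

What sort of event should this be? The forecaster reasoned that an acyl group shifts across the double bond in a single concerted move. It pictured a cyclic arrangement of C1, C9, C2 and C4 at the transition state. The forecaster argued that the aldehyde oxygen on C1 could take electron density from the breaking bond and pass it on to the forming one. The forecaster thought that this route would spare the group the orbital mismatch of a plain alkyl shift.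

How costly should the shift be? The forecaster judged shifts of this kind costly by nature. It reasoned that the cyclic transition state would carry a penalty. The conjugation of the reactant should be lost along the way. The product was expected to be less stable than the planar conjugated reactant. The forecaster concluded that these costs would set the size of the barrier.

What shape should the transition state have? The forecaster pictured C1 bridging roughly over the middle of the C9-C2 bond, with both partial bonds long and similar in length. It expected an uphill step, so the transition state should lean toward the product. On that picture C1-C4 should be somewhat shortened and C9-C1 somewhat stretched. The forecaster judged the position central all the same, since the two partial bonds should stay comparable in length.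

How high is the climb? Barriers are counted from the minimum at the reactant end of the path; unless something else is named they are given in electronic energy, in the gas phase, at B3LYP-D3(BJ)/def2-SVP. For this step the calculation gives a barrier in electronic energy above the minimum at the reactant end of the path at B3LYP-D3(BJ)/def2-SVP in the gas phase that comes to 74.2 kcal/mol. The blind forecast of 46.0 kcal/mol for the barrier in electronic energy above the minimum at the reactant end of the path at B3LYP-D3(BJ)/def2-SVP in the gas phase lies 28.2 kcal/mol under the calculated value.

What does the step yield overall? It comes with a reaction energy of -3.2 kcal/mol in electronic energy between the minima at the two ends of the path at B3LYP-D3(BJ)/def2-SVP in the gas phase. The forecaster's guess of an uphill step to a less stable product does not hold at this level.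

How long is the bond that breaks? The reactant starts from C9-C1 at 1.54 Å at the reactant end of the path. The optimised saddle structure has C9-C1 at 1.98 Å at the transition state. The forecast of 2.00 Å for C9-C1 is 0.02 Å longer than the calculated value and counts as a hit.

And the bond that forms? The same structure has C1-C4 at 2.17 Å. The forecast of 2.10 Å for C1-C4 is 0.07 Å shorter than the calculated value and counts as a hit. Set side by side, C9-C1 at the transition state, 1.98 Å, is shorter than C1-C4, 2.17 Å. The path arrives in the product with C1-C4 at 1.51 Å at the product end of the path.

What do the carbons carry? The charges are IAO charges and the bond orders are of Wiberg's kind, in the IAO basis. The formyl carbon goes from C1 with a charge of 0.22 e at the reactant end of the path to C1 with a charge of 0.14 e at the transition state. The ketone carbon goes from C9 with a charge of 0.30 e at the reactant end of the path to C9 with a charge of 0.33 e at the transition state. The methyl-bearing carbon goes from C4 with a charge of -0.06 e at the reactant end of the path to C4 with a charge of -0.02 e at the transition state.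

How far have the bonds come? For the pair that forms and breaks, the calculation finds C1-C4 with a bond order of 0.34 and C9-C1 with a bond order of 0.42. The two bonds of the chain between them appear as C9-C2 with a bond order of 1.44 and C2-C4 with a bond order of 1.29. C1-C4 has made 35% of its change in bond order, and C9-C1 has made 55% of its change in bond order. The two forming and breaking bonds have made 45% of their change in bond order on average, and the structure has a synchronicity of 0.77 at the transition state. Along the path the bonds change in one stage.

Where, then, does the transition state stand on the path? The blind forecast that the transition state would be central holds: this is a central transition state.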